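`C=C/[CH:1]=[N+:3](/C)[O-:8].CCC[C:7]#[N:4]>>C=C[C@@H:1]1[N:3](C)[O:8][C:7](CCC)=[N:4]1`

`C=C/[CH:1]=[N+:3](/C)[O-:8].c1coc([C:7]#[N:4])n1>>C=C[C@@H:1]1[N:3](C)[O:8][C:7](c2ncco2)=[N:4]1`

Read from left to right, both reactions drawn here are of one class: each is a 1,3-dipolar cycloaddition of a nitrone to a cyano group.

One thing changes between the two drawings: the group on C7. The propyl member carries a straight propyl chain there, and the oxazol-2-yl member carries an oxazol-2-yl ring, a five-membered ring with oxygen and nitrogen that is joined to C7 through the carbon between those two atoms. Everything else is shared. The nitrone is the same molecule in both: C1 carries a hydrogen and a vinyl group and is double-bonded to N3, N3 carries a methyl group and a formal positive charge, and O8 on N3 carries a formal negative charge. The partner in each case is a nitrile, with C7 triple-bonded to N4. In each reaction C1-N4 forms and O8-C7 forms. No bond breaks outright. C1-N3 drops to a single bond, and N4-C7 ends as a double bond. The changed group stands directly on C7, an atom that gains a bond, and it stays outside the new ring. Each product is a five-membered ring of C1, N3, O8, C7 and N4, neutral as drawn, with the vinyl group on C1, the methyl group on N3 and the member's own group on C7.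

At 1.0 kcal/mol or less a gap counts as too close to call; the zero of both barriers is the separated molecules; one set of geometries, from B3LYP-D3(BJ)/def2-SVP, serves both levels; the barriers are given in electronic energy, in the gas phase.

The propyl member's barrier stands at 14.3 kcal/mol and the oxazol-2-yl member's at 11.6 kcal/mol at B3LYP-D3(BJ)/def2-SVP; the gap is 2.7 kcal/mol, and the lower barrier is the oxazol-2-yl member's.

For the propyl member the barrier at B3LYP-D3(BJ)/def2-TZVP is 19.1 kcal/mol, for the oxazol-2-yl member it is 15.9 kcal/mol; the oxazol-2-yl member's is the lower by 3.2 kcal/mol.

Set against B3LYP-D3(BJ)/def2-SVP, B3LYP-D3(BJ)/def2-TZVP moves the propyl member's barrier by +4.8 kcal/mol and the oxazol-2-yl member's by +4.3 kcal/mol; the gap between the two, counted as the oxazol-2-yl member's barrier less the propyl member's, changes from -2.7 kcal/mol to -3.2 kcal/mol, by 0.5 kcal/mol.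

Across 36 counted pairs of 31 reactions in this class, a single barrier moves by a median of 4.6 kcal/mol, the gap of a pair by a median of 0.5 kcal/mol, signs left aside; eight of ten gaps stay within 0.7 kcal/mol; 26 of the pairs have a gap that is called at B3LYP-D3(BJ)/def2-SVP: at B3LYP-D3(BJ)/def2-TZVP the order is kept in 21 of these, turned round in none and too close to call in 5; this pair is one of those counted.

With a further pair of the class in view, carry the gap over from B3LYP-D3(BJ)/def2-SVP to B3LYP-D3(BJ)/def2-TZVP unchanged and allow 0.7 kcal/mol, which covers eight cases of ten; against a gap's 0.5 kcal/mol, a barrier's own median move is 4.6 kcal/mol: twice as much or more; these numbers are on the change of level alone, not on how true either level is.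

For this pair the gap's move is 0.5 kcal/mol: within the 0.7 kcal/mol that covers eight cases of ten; the order of the two holds, with the oxazol-2-yl member the lower at B3LYP-D3(BJ)/def2-SVP as at B3LYP-D3(BJ)/def2-TZVP.

How often such an estimate holds was counted on some computed cases of the class; for further cases it may hold less often.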